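The bonds that have to be made and broken can be read from the labels of this drawing: `c1cc([C:1](COC/[CH:6]=[CH:8]/[CH:9]=[CH2:2])=[CH2:4])ccn1>>c1cc([C@:1]23COC[C@@H:6]2[CH:8]=[CH:9][CH2:2][CH2:4]3)ccn1`. The step drawn here, read from left to right, is an intramolecular Diels-Alder reaction. Two bonds have to be made, C2-C4 and C6-C1, and neither exists in the reactant. No bond breaks outright; the change lies in the double bonds. C2-C9 drops to a single bond. C8-C6 drops to a single bond. C4-C1 drops to a single bond. C9-C8 rises to a double bond.

The reactant is one molecule, so both reacting units sit on a single chain. The four-carbon unit runs through C6, C8, C9 and C2, with double bonds at C8-C6 and C2-C9 and a single bond at C9-C8 between them. C2 is a bare methylene end. C6 bears one hydrogen and a methylene carbon joined to the ether oxygen. The two-carbon unit is the double bond C4-C1. C4 is a bare methylene end. C1 bears no hydrogen; it carries a pyridine ring, through the ring carbon opposite the nitrogen, and a methylene carbon joined to that same oxygen. The link between C6 and C1 is therefore three atoms long: methylene, oxygen, methylene.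

The product has a new six-membered carbon ring with its one double bond at C9-C8. A further ring of five atoms, holding the oxygen, closes with the C6-C1 bond and shares that bond with the six-membered ring. C1 now bears four carbons, and C6 is drawn as a stereocentre beside it, with one hydrogen.

Barriers from the reactant at its lowest located minimum, in electronic energy, in the gas phase, on geometries optimised at B3LYP-D3(BJ)/def2-SVP. This step's barrier is 27.9 kcal/mol at B3LYP/def2-SVP and 19.4 kcal/mol at B3LYP-D3(BJ)/def2-SVP: it moves by -8.5 kcal/mol. Eight of ten of the 329 steps of its class computed alike show a move between -9.0 kcal/mol and -4.6 kcal/mol, with a median of -7.3 kcal/mol: this step lies inside that span. The barrier at B3LYP/def2-SVP with the class's median added came within 2.7 kcal/mol of the barrier at B3LYP-D3(BJ)/def2-SVP in eight of ten or more of these steps: allow for as much on a next step of the class. On this step itself 27.9 kcal/mol with the median added gives 20.6 kcal/mol, 1.2 kcal/mol from the 19.4 kcal/mol at B3LYP-D3(BJ)/def2-SVP: within that allowance.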